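The bond to be made in `CO[C:6](=[O:3])[CH-:4][N+:8]#[C:1]c1ccccc1F>>CO[c:6]1[o:3][c:1](-c2ccccc2F)[n:8][cH:4]1` is C1-O3, and no bond is broken outright. As drawn, from left to right, this step is a ring closure of a C-acyl nitrile ylide to an oxazole. The reactant `CO[C:6](=[O:3])[CH-:4][N+:8]#[C:1]c1ccccc1F` has a formal negative charge on C4, which bears one hydrogen, and a formal positive charge on N8. C4 is bonded to N8 and to C6, the carbonyl carbon of a methyl ester group. C6 carries the carbonyl oxygen O3 and a methoxy group. N8 is joined to C1 by a triple bond, and C1 bears a phenyl ring with a fluorine ortho to the point of attachment. O3 and C1 are the two ends of the open chain O3, C6, C4, N8, C1, and the new bond C1-O3 closes it. C6-O3 drops to a single bond, C4-C6 rises to a double bond, and the triple bond C1-N8 becomes a double bond. The product `CO[c:6]1[cH:4][n:8][c:1](-c2ccccc2F)[o:3]1` is a neutral molecule with a new five-membered oxazole ring. In it, O3 links C1 and C6, C1 bears the fluorophenyl ring, and C6 bears the methoxy group. The two barriers are taken from the reactant at its lowest located minimum; one level serves throughout, B3LYP-D3(BJ)/def2-SVP, for geometries and harmonic frequencies too; free energies are for an ideal gas at 1 atm, 298.15 K; in this class one molecule passes through the saddle point. Three terms lead from the electronic barrier to the free energy of activation: zero-point energy, thermal enthalpy, and minus the temperature times the entropy, each as a change. On this step a correction of +0.7 kcal/mol links the electronic barrier, 6.9 kcal/mol, to the barrier in free energy, 7.6 kcal/mol. By itself the entropy term is +1.6 kcal/mol: on one molecule's way to the saddle point, translation and nearly all rotation stay as they were. The corrections of 54 counted steps of the class have a median of +0.9 kcal/mol; four fifths lie from 0.0 kcal/mol to +1.6 kcal/mol; the step told here lies inside that range. The electronic barrier of a further step, raised by 0.9 kcal/mol, estimates the barrier in free energy; the margin, 0.9 kcal/mol, was enough for at least four in five counted steps. Here: 6.9 kcal/mol plus 0.9 kcal/mol makes 7.8 kcal/mol, against 7.6 kcal/mol computed: 0.2 kcal/mol apart, inside the margin.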